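What path leads from `C/[N+:2]([O-:3])=[N:9]/C(F)(F)F` and `CO[CH:7]=[CH2:6]` to `CO[C@@H:7]1[O:3][N:2](C)[N:9](C(F)(F)F)[CH2:6]1`, and how high is its barrier?

The answer starts with the groups on the reacting atoms. In `C/[N+:2]([O-:3])=[N:9]/C(F)(F)F`, N2 carries a methyl group and the formal positive charge. It is also bonded to O3, which carries the formal negative charge, and doubly bonded to N9, which carries the trifluoromethyl group. In `[CH2:6]=[CH:7]OC`, the double bond joins C7, which carries the methoxy group, to C6, a methylene end. The product `CO[C@H:7]1[CH2:6][N:9](C(F)(F)F)[N:2](C)[O:3]1` is a five-membered ring: C7 is bonded to O3, O3 to N2, N2 to N9, N9 to C6, and C6 back to C7. Every substituent stays on its atom, and the chain of O3, N2 and N9 stays intact.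

Reading across the drawn structures, two bonds form, N9-C6 and O3-C7. N9-N2 drops to a single bond, and C6-C7 drops to a single bond. The formal charges on N2 and O3 are gone in the product. The methylene end C6 is bonded to the nitrogen with the trifluoromethyl group, and the methoxy carbon C7 is bonded to the oxygen.

Three questions are open. Where on the path does the transition state lie? Do N9-C6 and O3-C7 change together or one after the other? Does the path pass through an intermediate on its way to the ring?

Two conventions apply from here on. Throughout, barriers are counted from the complex of the two partners; unless something else is named they are given in electronic energy, in the gas phase, at B3LYP-D3(BJ)/def2-SVP. Likewise, bond orders are Wiberg bond orders in the IAO basis and charges are IAO charges.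

The atoms to watch along the path are N9 and C6 on one side, and O3 and C7 on the other. The distances between them, with the energy beside them, describe the reacting pair at each point.

26% into the stretch of the path in which the bonds change, the electronic energy at B3LYP-D3(BJ)/def2-SVP in the gas phase stands at 17.4 kcal/mol above the complex of the two partners; N9-C6 is 2.32 Å long (bond order 0.17), O3-C7 is 2.35 Å long (0.14).

The next place to look is the top of the path, and the question is where it lies. The transition state comes at 48% of the stretch of the path in which the bonds change, and judged by how far the bond changes have come, the transition state is early. This transition state is endo, and in it the reacting atoms form a ring of five atoms. For its height, the calculation gives a barrier in electronic energy above the complex of the two partners at B3LYP-D3(BJ)/def2-SVP in the gas phase that comes to 22.4 kcal/mol. The same geometry also carries a barrier in electronic energy above the complex of the two partners at ωB97M-V/def2-TZVP//B3LYP-D3(BJ)/def2-SVP in the gas phase that comes to 27.4 kcal/mol.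

Beyond the saddle point, the same two pairs of atoms are again the ones to read.

75% into the stretch of the path in which the bonds change, the electronic energy at B3LYP-D3(BJ)/def2-SVP in the gas phase stands at 9.8 kcal/mol above the complex of the two partners; N9-C6 is 1.75 Å long (bond order 0.79), O3-C7 is 1.83 Å long (0.65).

That leaves the sequence of the two new bonds, which the calculation follows along the whole stretch. N9-C6 is half changed at 52% of the stretch of the path in which the bonds change, and O3-C7 is half changed at 59% of that stretch.

The last question concerns the shape of the whole profile from the complex to the ring. In the calculation, the path runs in one stage.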